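The question is how high the barrier is, and what the transition state looks like, when `CCC[CH2:7][CH2:2][N+:3](C)(C)[O-:5]` comes apart into `C=CCCC` and `CN(C)O`.

The forecaster thought of one concerted cyclic transfer at first sight of these structures. It reasoned that O5 would act as a strongly basic centre held close to H7. It reasoned too that a transfer inside one molecule would be cheap to organise. The forecaster argued that the cationic nitrogen should weaken C2-N3 and let it cleave readily. It judged that the propyl group on C7 would give the new double bond some stabilisation and no strong electronic acceleration. The forecaster thought that a terminal alkene would not be especially stabilised. The forecaster concluded with a single estimate for the barrier from these considerations. It reasoned that H7 should stand partway between C7 and O5 in the transition state. The forecaster expected C2-N3 to be stretched and only partly broken there. It guessed one definite length for H7-C7 and one for C2-N3. The forecaster concluded that the transition state should be central.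

Now to the calculation, starting from the structures as drawn. N3 carries the formal positive charge, two methyl groups, O5 with its formal negative charge, and the chain through C2. C7 is the next carbon along that chain, and it holds H7 and a propyl group. H7-O5 forms, H7-C7 breaks and C2-N3 breaks, while C7-C2 rises to a double bond in the alkene.

The energy of the step is the first thing to settle. Unless something else is named, an energy here is an electronic energy at ωB97M-V/def2-TZVP on geometries from B3LYP-D3(BJ)/def2-SVP in the gas phase, and a barrier is counted from the minimum at the reactant end of the path. The calculation gives the step a barrier of 27.8 kcal/mol in electronic energy above the minimum at the reactant end of the path at ωB97M-V/def2-TZVP//B3LYP-D3(BJ)/def2-SVP in the gas phase. The blind forecast of 28.0 kcal/mol for the barrier in electronic energy above the minimum at the reactant end of the path at ωB97M-V/def2-TZVP//B3LYP-D3(BJ)/def2-SVP in the gas phase was 0.2 kcal/mol too high, which counts as a hit. Between the two ends, the step has a reaction energy in electronic energy between the minima at the two ends of the path at ωB97M-V/def2-TZVP//B3LYP-D3(BJ)/def2-SVP in the gas phase that comes to 0.6 kcal/mol.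

The geometry comes next, bond by bond, beginning with the bond from C7 to the migrating hydrogen. The optimised structures have H7-C7 at 1.10 Å at the reactant end of the path and H7-C7 at 1.35 Å at the transition state. The forecast of 1.35 Å for H7-C7 was exactly right, which counts as a hit.

The other bond that breaks is C2-N3. Along the path the structures show C2-N3 at 1.52 Å at the reactant end of the path and C2-N3 at 2.07 Å at the transition state. The forecast of 2.02 Å for C2-N3 was 0.05 Å too short, which counts as a hit.

The new bond to oxygen remains. For this bond the path has H7-O5 at 1.27 Å and H7-O5 at 0.97 Å at the product end of the path. Across C7-C2 the saddle point has an angle H7-C7-C2-N3 of -4° at the transition state.

What motion carries the molecule over the saddle point? The computed structure has a single imaginary frequency of 1168i cm-1. H7-O5 makes up 51% of the stretching of the three forming and breaking bonds in the imaginary mode, and H7-C7 makes up 48% of the stretching of the three forming and breaking bonds in the imaginary mode. C2-N3 makes up 0% of the stretching of the three forming and breaking bonds in the imaginary mode.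

How far has each bond come? Here bond orders are Wiberg bond orders in the IAO basis and charges are IAO charges, at B3LYP-D3(BJ)/def2-SVP. The saddle point has a bond order of 0.46 for H7-C7 at the transition state beside a bond order of 0.42 for H7-O5. Along the chain it has a bond order of 0.40 for C2-N3 and a bond order of 1.37 for C7-C2. Among the charges, the calculation has O5 with a charge of -0.72 e at the reactant end of the path and O5 with a charge of -0.49 e at the transition state. For the migrating hydrogen it has H7 with a charge of 0.12 e at the reactant end of the path and H7 with a charge of 0.24 e at the transition state. For the nitrogen it has N3 with a charge of 0.28 e at the reactant end of the path and N3 with a charge of 0.12 e at the transition state.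

H7-O5 has made 51% of its change in bond order, and H7-C7 has made 53% of its change in bond order. C2-N3 has made 56% of its change in bond order, and the three forming and breaking bonds have made 53% of their change in bond order on average. The step has a synchronicity of 0.98 at the transition state. The blind forecast that the transition state would be central holds: the transition state is central.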